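In `O=[C:6]1[C@@H:8]2[C@@H](c3cccs3)C[C@@H:7]([CH:5]=[CH:4]2)[O:3]1>>O=[C:6]=[O:3].c1csc([C@H]2C[CH:7]=[CH:5][CH:4]=[CH:8]2)c1`, the bridgehead C8 bears the lactone carbonyl carbon C6, the alkene carbon C4 and one hydrogen, and its neighbour on the third bridge is the ring carbon that carries the thiophene ring, joined through the thiophene carbon beside sulfur. The step drawn here, read from left to right, is a retro-Diels-Alder loss of carbon dioxide from the bicyclic adduct of a 2-pyrone and an alkene. The other bridgehead, C7, bears the lactone oxygen O3, the alkene carbon C5, one hydrogen and a methylene group, and that methylene links to the thiophene-bearing carbon. Three bridges of two atoms each span C7 and C8: the lactone pair O3 and C6, the alkene pair C4 and C5, and the saturated carbon pair. Two bonds break, C8-C6 and C7-O3, and these are the links that tie the lactone bridge to the bridgeheads. That bridge leaves as carbon dioxide, and O3-C6 rises to a double bond. In the six-membered carbocycle, C8-C4 rises to a double bond, C5-C7 rises to a double bond, and C4-C5 drops to a single bond. The new conjugated diene runs through C7, C5, C4 and C8, with one hydrogen on each. Counted from the reactant at its lowest located minimum: electronic energies, gas phase, geometries from B3LYP-D3(BJ)/def2-SVP throughout. Between B3LYP-D3(BJ)/def2-SVP and ωB97M-V/def2-TZVP this step's barrier moves by +6.8 kcal/mol: from 31.8 kcal/mol to 38.6 kcal/mol. For that change the class's median is +6.9 kcal/mol over 244 steps computed alike; eight of ten lie between +6.3 kcal/mol and +7.3 kcal/mol; this step lies inside that span. What carries over to a next step computed alike is the barrier at B3LYP-D3(BJ)/def2-SVP plus the class's median, with an allowance of 0.6 kcal/mol, as an estimate of the barrier at ωB97M-V/def2-TZVP: of the steps counted, eight of ten or more bear that out. Left as it stands, this step's 31.8 kcal/mol at B3LYP-D3(BJ)/def2-SVP lies 6.8 kcal/mol from its barrier at ωB97M-V/def2-TZVP; the class's median added gives a sum of 38.7 kcal/mol, 0.1 kcal/mol away: within the allowance. This step does not belong to the 244 steps counted.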